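What has to happen to the atoms in `C[B:7](C)[CH2:8]/[CH:4]=[CH:5]\c1ccccc1F>>C[B:7](C)[C@@H:5](c1ccccc1F)[CH:4]=[CH2:8]`, and how high is the barrier for it?

Start with the bonds that have to be made and broken: B7-C5 forms and B7-C8 breaks. The step drawn here, read from left to right, is a 1,3-borotropic shift of an allylboron compound. Along the carbon chain, C8-C4 rises to a double bond and C4-C5 drops to a single bond.

Now read the reactant atom by atom. Boron B7 carries two methyl groups and C8, which gives it three carbon neighbours, and the molecule has no formal charge anywhere. C8 is a methylene carbon joined to B7 and to C4. C4 and C5 share the double bond, and each of them bears one hydrogen. C5 also bears a benzene ring, and that ring has a fluorine on the carbon next to the point of attachment, the ortho position. As drawn, the double bond has C8 and the ring on the same side.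

The two methyl groups and the fluorinated ring stand on no bond that changes, and each stays attached as it was. C8 keeps its two hydrogens, and C4 and C5 keep one each, so no hydrogen changes place.

In the product, C5 is a stereocentre, drawn as one configuration: it bears B7, a hydrogen, the ring and C4. C8 is now a methylene end, bonded to nothing but C4 and its two hydrogens.

Barriers from the reactant at its lowest located minimum, in electronic energy, in the gas phase, on geometries optimised at B3LYP-D3(BJ)/def2-SVP. 16.0 kcal/mol at B3LYP-D3(BJ)/def2-SVP, 13.5 kcal/mol at ωB97M-V/def2-TZVP: this step's barrier moves by -2.5 kcal/mol between the two. The 131 steps of its class computed alike show -1.6 kcal/mol in the median for that change, eight of ten between -2.9 kcal/mol and -0.5 kcal/mol: this step lies inside that span. What to allow for on a next step of this class computed alike: 1.3 kcal/mol around the barrier at B3LYP-D3(BJ)/def2-SVP with the class's median added, as in eight of ten or more of these steps. For this step the sum is 14.4 kcal/mol and the barrier at ωB97M-V/def2-TZVP 13.5 kcal/mol: 0.9 kcal/mol apart, within the allowance; without the median added the miss is 2.5 kcal/mol; this step is one of the 131 steps counted.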